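`COC(=O)[C:9]1([C:4](=[O:6])[N-:5][N+:2](C)(C)C)CC1`

The bonds to be made and broken are C9-N5, C9-C4 and N5-N2, each marked by its atom labels in `COC(=O)[C:9]1([C:4](=[O:6])[N-:5][N+:2](C)(C)C)CC1>>COC(=O)[C:9]1([N:5]=[C:4]=[O:6])CC1.C[N:2](C)C`. As drawn, from left to right, this step is a Curtius-type rearrangement of an N-acyl aminimide, the carbon group passing from the acyl carbon to nitrogen as the tertiary amine leaves. The reactant is one neutral molecule with two formal charges on adjacent atoms: N5 is negative and N2 is positive. N2 bears three methyl groups, and its remaining bond runs to N5. N5 is bonded to the carbonyl carbon C4, which carries O6 and is joined to C9. C9 belongs to a three-membered ring of carbon atoms, whose other two members are methylene carbons, and it also bears the methyl ester group. C9-C4 breaks, and C9-N5 is the new bond. N5-N2 breaks as well, and N2 leaves with its three methyl groups as trimethylamine, an uncharged molecule. The other product is an isocyanate, also uncharged, in which a chain runs from C9 through N5 and C4 to O6. C4-N5 rises to a double bond. All barriers rest on electronic energies from B3LYP-D3(BJ)/def2-SVP; each barrier stands above the reactant at its lowest located minimum; no structure was relaxed in a solvent model: each such model acts on the gas-phase geometries as they are. In a conductor-like polarizable continuum model of acetonitrile this step's barrier is 40.3 kcal/mol; in the SMD (solvation model based on density) continuum model of acetonitrile it is 40.0 kcal/mol: the change of model shifts the barrier by -0.3 kcal/mol. Taking the 33 counted steps of the class together, the same change of model shifts the barrier by -0.3 kcal/mol in the median, and by -0.4 kcal/mol to -0.1 kcal/mol in eight of ten; this step is one of the counted; it lies within that span. When a further step of the class is taken up, the class's rule gives that step's barrier in the SMD model of acetonitrile as the one in the conductor-like model of acetonitrile less 0.3 kcal/mol, the margin being 0.2 kcal/mol, the span's greatest distance from the median; that margin is on the change of model alone; more than half of the median shift is margin here (0.2 kcal/mol of 0.3 kcal/mol): the direction carries to a further step, the size much less so. Put to this step, the rule gives 40.3 kcal/mol less 0.3 kcal/mol, or 40.0 kcal/mol: to the tenth the barrier computed in the SMD model of acetonitrile; the barrier in the conductor-like model of acetonitrile, left as it is, lies 0.3 kcal/mol from the value computed in the SMD model of acetonitrile.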